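`c1coc(C[C:7](Cc2ncco2)=[O+:9][O-:1])n1`

Two methylene groups sit on C7 in `c1coc(C[C:7](Cc2ncco2)=[O+:9][O-:1])n1>>c1coc(C[C:7]2(Cc3ncco3)[O:1][O:9]2)n1`, and each of them carries an oxazole ring, joined through the ring carbon that lies between the ring oxygen and the ring nitrogen. The step drawn here, read from left to right, is a closure of a carbonyl oxide to a dioxirane.

What is the molecule on the left? It is neutral overall and carries two formal charges, a positive one on O9 and a negative one on O1. C7 is doubly bonded to O9, and O9 is singly bonded to O1, a terminal oxygen with no other partner. C7 has three neighbours: the two methylene carbons and O9.

What is the molecule on the right? It holds a three-membered ring of one carbon and two oxygens, and it carries no formal charge. The ring carbon is C7, and the ring oxygens are O1 and O9. C7 has four neighbours here: the two methylene carbons and both oxygens.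

Which bonds change? C7-O1 forms, and it is the one new bond of the step. C7-O9 drops to a single bond. No bond breaks as drawn.

What else sits at the reacting atoms? C7 bears no hydrogen, and the two arms on it are alike as drawn. O1 and O9 bear no hydrogen and no carbon group other than C7.

The comparison is of electronic energies in the gas phase; the geometries come from B3LYP-D3(BJ)/def2-SVP and stay the same at both levels; by reaction energy is meant the difference between the reactant and the product, each at its lowest located minimum. The reaction energy of this step is -24.7 kcal/mol at M06-2X/def2-TZVP, -23.4 kcal/mol at ωB97M-V/def2-TZVP; the shift is +1.3 kcal/mol. Within the class, over 32 counted steps, shifts run from +1.0 kcal/mol to +1.4 kcal/mol in eight cases of ten, with a median of +1.3 kcal/mol; this step, one of those counted, lies inside that span. On a further step of the class, add 1.3 kcal/mol to its reaction energy at M06-2X/def2-TZVP to estimate the one at ωB97M-V/def2-TZVP; 0.3 kcal/mol is the margin, that span's farthest reach from its median; that margin is on the change of level alone. On this step -24.7 kcal/mol plus 1.3 kcal/mol gives -23.4 kcal/mol, which is the value computed at ωB97M-V/def2-TZVP to the tenth; if the 1.3 kcal/mol is left out, the gap comes to 1.3 kcal/mol.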